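In `[CH:7]#[CH:9].C[B:2](Cl)[Cl:1]>>C[B:2](Cl)/[CH:7]=[CH:9]\[Cl:1]`, boron atom B2 bears a methyl group and two chlorine atoms, one of them Cl1, while C7 and C9 each bear one hydrogen atom. The step drawn here, read from left to right, is a haloboration of an alkyne, boron and the halogen adding to one side over four centres. The left side holds two molecules: ethyne, whose C7 and C9 are joined by a triple bond, and dichloro(methyl)borane, with boron bonded to three neighbours. The right side holds one molecule, an alkene with a boron substituent on one carbon and a chlorine atom on the other. On that side C7-B2 and C9-Cl1 are new bonds, and B2-Cl1 is gone: Cl1 passes from boron to C9. C7-C9 is a double bond there. C7 now carries B2 and its hydrogen atom, C9 carries Cl1 and its hydrogen atom, and B2 has the methyl group, one chlorine atom and C7 as its three neighbours. As drawn, B2 and Cl1 stand cis across C7-C9. Electronic energies in the gas phase are used throughout; reaction energies are differences between the separate, relaxed molecules of the two sides; only the level of the energy changes: the geometries are those of B3LYP-D3(BJ)/def2-SVP. For this step the calculation gives a reaction energy of -22.0 kcal/mol at B3LYP-D3(BJ)/def2-SVP and of -19.3 kcal/mol at B3LYP-D3(BJ)/def2-TZVP: a shift of +2.7 kcal/mol. Over 62 counted steps of this class, the shift has its median at +3.1 kcal/mol; +2.4 kcal/mol to +4.0 kcal/mol holds eight of ten; among those counted, this step lies inside that span. As to a further step of the class, the class's rule gives its reaction energy at B3LYP-D3(BJ)/def2-TZVP as the one at B3LYP-D3(BJ)/def2-SVP plus 3.1 kcal/mol; the margin is 0.9 kcal/mol, that span's farthest reach from its median; it is the shift's spread that the margin measures: how near either level comes to the true value is another matter. Worked on this step, -22.0 kcal/mol plus 3.1 kcal/mol makes -18.9 kcal/mol, where B3LYP-D3(BJ)/def2-TZVP gives -19.3 kcal/mol, 0.4 kcal/mol away, inside the margin.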